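Which bonds change in the step `c1ccc([C:7]#[N+:1][CH2-:3])cc1.c1cc(C[C:4]#[CH:8])co1>>c1ccc([C:7]2=[N:1][CH2:3][C:4](Cc3ccoc3)=[CH:8]2)cc1`, how far have they come at the transition state, and how high is the barrier?

Start with the frontier orbitals of the two molecules, where partner A is `[CH2-:3][N+:1]#[C:7]c1ccccc1`, which bears N1, C3 and C7, and partner B is `[CH:8]#[C:4]Cc1ccoc1`, which bears C4 and C8. The calculation places the HOMO of partner A at -5.4 eV at B3LYP-D3(BJ)/def2-SVP and the LUMO of partner A at -1.6 eV at B3LYP-D3(BJ)/def2-SVP. The other molecule has the HOMO of partner B at -6.4 eV at B3LYP-D3(BJ)/def2-SVP and the LUMO of partner B at 0.1 eV at B3LYP-D3(BJ)/def2-SVP. Which pairing of filled and empty orbital has the narrower gap? The gap from the HOMO of partner B to the LUMO of partner A at B3LYP-D3(BJ)/def2-SVP, 4.8 eV, is smaller than the gap from the HOMO of partner A to the LUMO of partner B at B3LYP-D3(BJ)/def2-SVP, 5.6 eV.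

As drawn, from left to right, this step is a 1,3-dipolar cycloaddition of a nitrile ylide to an alkyne.

C7 carries the phenyl ring and is bonded to N1, and C3 is a methylene end on N1. C4 carries the methylene group linked to the furan ring, and C8 is the terminal alkyne carbon with its hydrogen. Two bonds form, C7-C8 and C3-C4, and the drawing marks none as breaking. The triple bonds C8-C4 and N1-C7 are drawn double in the product. The drawn product holds a five-membered ring.

How long are the new bonds at the transition state, and how far has each come? The saddle point, with a single imaginary frequency of 311i cm-1, shows C7-C8 at 2.45 Å and C3-C4 at 2.52 Å at the transition state. By bond order is meant the Wiberg bond order in the IAO basis, by charge the IAO charge, at B3LYP-D3(BJ)/def2-SVP. C7-C8 stands at 18% of its change in bond order at the transition state, and C3-C4 stands at 19% of its change in bond order. C3-C4 and C7-C8 are about equally far along at the transition state, and this is an early transition state. The bonds already present in the partners stand at a bond order of 2.65 for C8-C4 at the transition state and a bond order of 1.47 for C3-N1. The path has a single stage.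

Which partner gives electrons on the way to this point? Partner A has given up 0.10 e of charge at the transition state, and partner B has taken up 0.10 e of charge at the transition state.

How high is the climb? Unless something else is named, an energy here is an electronic energy at ωB97M-V/def2-TZVP on geometries from B3LYP-D3(BJ)/def2-SVP in the gas phase and a barrier is counted from the separated molecules. The step requires a barrier of 9.1 kcal/mol above the separated molecules, in electronic energy at ωB97M-V/def2-TZVP//B3LYP-D3(BJ)/def2-SVP in the gas phase.

What does it cost to bend each partner into shape? The electronic distortion energy of partner A at B3LYP-D3(BJ)/def2-SVP in the gas phase, 9.7 kcal/mol, is larger than that of partner B, 6.5 kcal/mol. Against this stands an electronic interaction energy of -10.0 kcal/mol between the two distorted partners at the transition state at B3LYP-D3(BJ)/def2-SVP in the gas phase.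

Where does the step end? It ends with a reaction energy of -97.7 kcal/mol between the separate, relaxed molecules of the two sides, in electronic energy at ωB97M-V/def2-TZVP//B3LYP-D3(BJ)/def2-SVP in the gas phase.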